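How high is the barrier of this step, `COC(=O)[C@@H:5]([CH3:9])[O:3][C:4](C(F)(F)F)=[O:6]>>COC(=O)[CH:5]=[CH2:9].FC(F)(F)[C:4](=[O:3])[OH:6]`, and what does its transition state look like?

Seeing only these structures, the forecaster pictured a cyclic arrangement in which O6 would reach over and pull H9 off C9 while C5-O3 would let go.

The step drawn here, read from left to right, is an ester pyrolysis (syn elimination of an acid from a carboxylic or carbonic ester).

Let us read the drawing together, slowly, as you would with a pencil. C5 carries the methyl ester group, the methyl carbon C9 and the oxygen O3 of the trifluoroacetate group. O6 is the carbonyl oxygen of that same group, and H9 sits on C9. In the step, H9-O6 forms, while H9-C9 and C5-O3 break. C9-C5 rises to a double bond. O3-C4 rises to a double bond as well, and C4-O6 drops to a single bond.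

From there the forecaster reasoned about the substituents. It thought the trifluoromethyl group would make the departing carboxylate a good leaving group. It reasoned that the ester group on C5 should conjugate with the alkene being born. The forecaster judged that these two effects should bring the barrier down. For the geometry, the forecaster expected C5-O3 to be stretched well beyond its normal length, since the good leaving group would be on its way out. It expected the hydrogen transfer to trail, with H9-O6 still rather long. The forecaster concluded that the transition state should be central, with the cleavage advanced and the proton sitting between C9 and O6.

Now let us go to the calculation, and take the geometry before any energy. It locates a saddle point with a single imaginary frequency of 1103i cm-1. The path runs in one stage. At the transition state the reacting atoms form a ring of six atoms. The saddle point shows an angle H9-C9-C5-O3 of -2° at the transition state.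

Start with the bond to the leaving oxygen. The bond that breaks at C5 starts from a C5-O3 distance of 1.44 Å at the reactant end of the path and stands at a C5-O3 distance of 2.08 Å at the transition state. The forecast of 2.05 Å for C5-O3 is 0.03 Å shorter than the calculated value and counts as a hit.

Then follow the hydrogen on its way across the ring. H9 begins on C9 with an H9-C9 distance of 1.10 Å at the reactant end of the path, and the saddle point has an H9-C9 distance of 1.28 Å at the transition state. On the oxygen side, the finished acid has an H9-O6 distance of 0.97 Å at the product end of the path, and the saddle point has an H9-O6 distance of 1.36 Å at the transition state. The forecast of 1.28 Å for H9-O6 is 0.08 Å shorter than the calculated value and counts as a hit.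

Lengths alone leave one question open, which is how far each bond has travelled, so we need a second measure. By bond order is meant the Wiberg bond order in the IAO basis, by charge the IAO charge, at B3LYP-D3(BJ)/def2-SVP. The calculation has a bond order of 0.32 for H9-O6 at the transition state. The bond order of H9-C9 at the transition state, 0.51, is larger than that of C5-O3, 0.30. For the three bonds of the ring that stay in place, it has a bond order of 1.38 for C9-C5 at the transition state, a bond order of 1.46 for O3-C4 and a bond order of 1.47 for C4-O6.

Charges on two atoms are worth a look too. H9 carries a charge of 0.14 e on H9 at the reactant end of the path and a charge of 0.28 e on H9 at the transition state. O3 carries a charge of -0.32 e on O3 at the reactant end of the path and a charge of -0.46 e on O3 at the transition state.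

Next, put each bond on its own scale, from where it starts to where it ends. H9-O6 stands at 39% of its change in bond order, and H9-C9 stands at 47% of its change in bond order. C5-O3 stands at 67% of its change in bond order. At the transition state, H9-O6 is less advanced than C5-O3, and C5-O3 is further along than H9-C9 at the transition state. The three forming and breaking bonds have made 51% of their change in bond order on average at the transition state, with a synchronicity of 0.84 at the transition state. The blind forecast that the transition state would be central holds: the saddle point is central.

What moves in the imaginary mode itself? Of the stretching of the three forming and breaking bonds in the imaginary mode, H9-O6 makes up 53%, and of the stretching of the three forming and breaking bonds in the imaginary mode, H9-C9 makes up 45%. Of the stretching of the three forming and breaking bonds in the imaginary mode, C5-O3 makes up 2%.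

That brings us to the height you asked about. Barriers are counted from the reactant at its lowest located minimum; unless something else is named they are given in electronic energy, in the gas phase, at ωB97M-V/def2-TZVP//B3LYP-D3(BJ)/def2-SVP. Start from the two ends of the step: the calculation has a reaction energy in electronic energy between the separate, relaxed molecules of the two sides at ωB97M-V/def2-TZVP//B3LYP-D3(BJ)/def2-SVP in the gas phase that comes to 18.3 kcal/mol. A continuum medium comes next. Going from the gas phase to the SMD (solvation model based on density) continuum model of acetonitrile at B3LYP-D3(BJ)/def2-SVP, in electronic energy, moves the barrier, counted from the reactant at its lowest located minimum, by 1.0 kcal/mol, which counts as about the same. Now the barrier itself. On the geometries optimised at B3LYP-D3(BJ)/def2-SVP, the saddle point's and those of the minima on both sides, the barrier in electronic energy above the reactant at its lowest located minimum in the gas phase comes to 45.4 kcal/mol at B3LYP-D3(BJ)/def2-SVP, 53.4 kcal/mol at M06-2X/6-311+G(d,p), 56.3 kcal/mol at M06-2X/6-31G(d), 48.4 kcal/mol at PBE0-D3(BJ)/def2-SVP and 51.1 kcal/mol at ωB97M-V/def2-TZVP. The blind forecast of 38.0 kcal/mol for the barrier in electronic energy above the reactant at its lowest located minimum at ωB97M-V/def2-TZVP//B3LYP-D3(BJ)/def2-SVP in the gas phase lies 13.1 kcal/mol under the calculated value.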